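For the step `O=C[c:1]1[cH:2][cH:5]o[cH:8]1.FC[CH:3]=[O:4]>>O=C[C:1]1=[CH:2][C@@H:5]2O[C@H:8]1[C@H:3](CF)[O:4]2`, what barrier and what reaction energy does each level of theory give on one set of optimised structures?

C8-C3 forms and C5-O4 forms; these are the two bonds to be made. None is broken outright: C3-O4 drops to a single bond, C8-C1 drops to a single bond and C2-C5 drops to a single bond, while C1-C2 rises to a double bond. C3 is the aldehyde carbon of the fluorinated partner and O4 is its oxygen. C5 and C8 are the two ring carbons bonded to the ring oxygen, and C1 carries the formyl group. In the product the ring oxygen bridges C5 and C8. The step drawn here, read from left to right, is a hetero-Diels-Alder reaction of a diene with a heterodienophile.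

The saddle point and the minima on both sides were optimised at B3LYP-D3(BJ)/def2-SVP. At the saddle point the reacting atoms form a ring of six atoms, and the shape is endo. Every other level named below is a single point on those structures. Two questions are open. How high is the barrier at the level of the structures themselves, and what does each other level give?

For the energies, unless something else is named, an energy here is an electronic energy at B3LYP-D3(BJ)/def2-SVP in the gas phase and a barrier is counted from the separated molecules. The calculation gives the step a barrier of 20.1 kcal/mol at B3LYP-D3(BJ)/def2-SVP in the gas phase, in electronic energy, above the separated molecules. Beside it stands a 2.3 kcal/mol reaction energy at B3LYP-D3(BJ)/def2-SVP in the gas phase, in electronic energy, between the separate, relaxed molecules of the two sides.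

The basis set comes next. What does B3LYP-D3(BJ)/6-31G(d) give on these structures? The step carries a barrier of 18.6 kcal/mol at B3LYP-D3(BJ)/6-31G(d)//B3LYP-D3(BJ)/def2-SVP in the gas phase, in electronic energy, above the separated molecules. With it comes a 0.5 kcal/mol reaction energy at B3LYP-D3(BJ)/6-31G(d)//B3LYP-D3(BJ)/def2-SVP in the gas phase, in electronic energy, between the separate, relaxed molecules of the two sides. From B3LYP-D3(BJ)/def2-SVP to B3LYP-D3(BJ)/6-31G(d)//B3LYP-D3(BJ)/def2-SVP the barrier, counted from the separated molecules, falls by 1.5 kcal/mol; both barriers are in electronic energy in the gas phase.

And what does B3LYP-D3(BJ)/def2-TZVP give? Here the saddle point stands at a barrier of 25.1 kcal/mol at B3LYP-D3(BJ)/def2-TZVP//B3LYP-D3(BJ)/def2-SVP in the gas phase, in electronic energy, above the separated molecules. Its companion value is an 8.4 kcal/mol reaction energy at B3LYP-D3(BJ)/def2-TZVP//B3LYP-D3(BJ)/def2-SVP in the gas phase, in electronic energy, between the separate, relaxed molecules of the two sides. From B3LYP-D3(BJ)/def2-SVP to B3LYP-D3(BJ)/def2-TZVP//B3LYP-D3(BJ)/def2-SVP the barrier, counted from the separated molecules, rises by 5.0 kcal/mol; both barriers are in electronic energy in the gas phase.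

Two levels remain, and each of them is taken in the same way, barrier and reaction energy and then the shift. What comes out at B3LYP/6-31G(d)? The step has a barrier of 25.5 kcal/mol at B3LYP/6-31G(d)//B3LYP-D3(BJ)/def2-SVP in the gas phase, in electronic energy, above the separated molecules. The two sides of the step are linked by a 7.2 kcal/mol reaction energy at B3LYP/6-31G(d)//B3LYP-D3(BJ)/def2-SVP in the gas phase, in electronic energy, between the separate, relaxed molecules of the two sides. From B3LYP-D3(BJ)/def2-SVP to B3LYP/6-31G(d)//B3LYP-D3(BJ)/def2-SVP the barrier, counted from the separated molecules, rises by 5.4 kcal/mol; both barriers are in electronic energy in the gas phase.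

And what, as the last question, does PBE0-D3(BJ)/def2-TZVP give for the step? On those geometries the calculation yields a barrier of 20.4 kcal/mol at PBE0-D3(BJ)/def2-TZVP//B3LYP-D3(BJ)/def2-SVP in the gas phase, in electronic energy, above the separated molecules. Its partner value is a -0.8 kcal/mol reaction energy at PBE0-D3(BJ)/def2-TZVP//B3LYP-D3(BJ)/def2-SVP in the gas phase, in electronic energy, between the separate, relaxed molecules of the two sides. From B3LYP-D3(BJ)/def2-SVP to PBE0-D3(BJ)/def2-TZVP//B3LYP-D3(BJ)/def2-SVP the barrier, counted from the separated molecules, moves by 0.3 kcal/mol: the two values count as about the same; both barriers are in electronic energy in the gas phase.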